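Bonds to make and break in `C[C:7](=O)[NH:4]/[C:8](N)=[CH:6]\C>>[H]/[N:4]=[C:8](\N)[C@H:6](C)[C:7](C)=O`: C7-C6 has to form and N4-C7 has to break. The steps of its class are taken from two public data sets and computed anew: those in which the same pattern of bonds between the same elements forms, breaks and changes in order.

Reactant first. The atom to read from is C8: it carries an amino group, has a single bond to N4 and a double bond to C6. C6 carries one hydrogen and a methyl group. N4 is an amide nitrogen, with one hydrogen on it and the acetyl carbon C7 as its other neighbour. C7 carries a methyl group and a carbonyl oxygen. Reactant and product are both open chains, with no ring drawn in either.

Four atoms are in play, and in the reactant they run as a chain: C7, N4, C8, C6. That puts C7 and C6 at the two ends of the chain, with N4 and C8 between them. The acetyl group has to pass from N4 to C6, across C8. At the saddle point the reacting atoms form a ring of four atoms, and all four bonds that change are edges of that ring. The amino group on C8, the methyl group on C6, and the methyl group and oxygen on C7 keep their bonds as drawn. The hydrogens on N4 and C6 stay put as well.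

In the product, C7-C6 is the new bond, N4-C8 rises to a double bond and C8-C6 drops to a single bond. That makes C8 an amidine carbon, with N4 as its imine nitrogen, still bearing its hydrogen. C7 is now a ketone carbon. C6 now bears a hydrogen, a methyl group, the acetyl group and C8: four different groups, a stereocentre drawn with one configuration.

Both barriers are electronic energies in the gas phase, counted from the minimum at the reactant end of the path, on geometries from B3LYP-D3(BJ)/def2-SVP. 43.7 kcal/mol at B3LYP/def2-SVP, 44.0 kcal/mol at B3LYP-D3(BJ)/def2-SVP: this step's barrier moves by +0.3 kcal/mol between the two. For that change the class's median is -0.1 kcal/mol over 196 steps computed alike; eight of ten lie between -1.3 kcal/mol and +0.7 kcal/mol; this step lies inside that span. A small median move, -0.1 kcal/mol: what counts on a next step of this class computed alike is the allowance, 1.2 kcal/mol around the barrier at B3LYP/def2-SVP with the median added: it held in eight of ten or more of these steps. This step's own sum, 43.6 kcal/mol, misses its barrier at B3LYP-D3(BJ)/def2-SVP by 0.4 kcal/mol: within the allowance; without the median added the miss is 0.3 kcal/mol; this step is one of the 196 steps counted.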